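Exam question: which bonds have to be made and broken in `C[N+:6](=[CH2:2])[N-:9]C(=O)C(F)(F)F.C/[CH:1]=[CH:8]\[N+](=O)[O-]>>C[N:6]1[CH2:2][C@H:8]([N+](=O)[O-])[C@H:1](C)[N:9]1C(=O)C(F)(F)F`, and what does each side of the step hold?

As drawn, from left to right, this step is a 1,3-dipolar cycloaddition of an azomethine imine to an alkene.

Two new bonds are needed, C2-C8 and N9-C1. C2-C8 forms between the methylene end of the dipole and the alkene carbon that bears the nitro group. N9-C1 forms between the negatively charged nitrogen and the alkene carbon that bears the methyl group. Neither molecule has to lose a link between two atoms outright; what is gone on the product side is two double bonds. C2-N6 drops to a single bond, and C8-C1 drops to a single bond.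

The left side holds two molecules. One is the dipole, neutral overall. N6 carries the positive formal charge and N9 the negative one. N9 bears a trifluoroacetyl group, N6 bears a methyl group, and C2 bears two hydrogens. The other molecule is a nitroalkene with one hydrogen on each of C1 and C8, and as drawn its methyl and nitro groups stand cis across the C8-C1 double bond.

The right side holds one molecule, a pyrazolidine: a saturated ring of five atoms with two neighbouring nitrogens. The formal charges of N6 and N9 are absent from this drawing. C1 and C8 are drawn as stereocentres.

In this class two molecules become one; the geometries, the harmonic frequencies and the energies all come from one level, B3LYP-D3(BJ)/def2-SVP in the gas phase; the two reaction energies told here are taken between the separate, relaxed molecules of the two sides, as the product side's energy less the reactant side's. A correction of +4.7 kcal/mol leads from this step's reaction energy of -46.2 kcal/mol in electronic energy to -41.5 kcal/mol with zero-point energy. Joining two molecules into one turns part of their free motion into vibrations; each vibration holds zero-point energy even at absolute zero, and the product side carries more of that energy. Class aside, over 22,029 computed steps in which two molecules become one, none larger than 28 non-hydrogen atoms, the middle one of the corrections is +4.5 kcal/mol; four in five stay between +3.4 kcal/mol and +5.6 kcal/mol; so a step of no known class is estimated by its electronic reaction energy plus 4.5 kcal/mol, with 1.1 kcal/mol as the margin. That count is mostly of cycloadditions, though, and a whole class of any kind can lie outside its margin. Within the class, over 238 counted steps, the correction has its median at +4.7 kcal/mol; +4.3 kcal/mol to +5.1 kcal/mol holds four of five; this step lies inside that range. With the class known, add 4.7 kcal/mol to a further step's electronic reaction energy to get the one with zero-point energy, with a margin of 0.4 kcal/mol, as far as that range reaches from the median; what the margin covers is the correction's spread, not the error of a reaction energy. On this step, by the count of molecules alone, -46.2 kcal/mol plus 4.5 kcal/mol gives -41.7 kcal/mol, 0.2 kcal/mol from the computed -41.5 kcal/mol: inside the count's margin of 1.1 kcal/mol. With the class's median, -46.2 kcal/mol plus 4.7 kcal/mol, the estimate for this step, -41.5 kcal/mol, meets the computed value to the tenth; here the class's rule comes nearer.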